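A: How high is the transition state of this one step, and what does it look like? Here is the reaction as drawn: `O=C(c1c(C)n2c([n:7]c1)c(cn2)C(=O)Nc1ccccc1)C.[CH3:4][Br:8]>>[CH3:4][n+:7]1c2n(ncc2C(Nc2ccccc2)=O)c(C)c(C(=O)C)c1.[Br-:8]`

B: Which bonds change between the substrate and the bromomethane?

A: Two. N7-C4 forms and C4-Br8 breaks, and C4 is the methyl carbon between them. What happens here is a halide displacement at carbon by the ring nitrogen of a pyridine-type heteroarene.

B: What sits on or next to N7?

A: In the reactant N7 has two ring neighbours and carries no substituent. It stands in the six-membered ring of a fused pair of rings, between a ring carbon bearing hydrogen and the carbon shared with the five-membered ring. The acetyl group sits on the six-membered ring, on the carbon beyond that hydrogen-bearing one. The phenylamide group sits on the five-membered ring, on the carbon bonded to the shared carbon. Neither group is bonded to N7. In the product N7 bears the methyl group and a positive formal charge, and bromine stands as bromide.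

B: How long are the two changing bonds at the saddle point, and what angle do the three reacting atoms make?

A: The optimised structure has N7-C4 at 1.87 Å and C4-Br8 at 2.54 Å in the transition state, with an angle N7-C4-Br8 of 174° at the saddle point. For comparison, the computation shows a C4-Br8 length of 1.94 Å at the path's start and N7-C4 measuring 1.46 Å at the product end.

B: And the bond orders?

A: GFN2-xTB gave the Wiberg bond orders and the charges. The same structure has N7-C4 with a bond order of 0.44 in the transition state and C4-Br8 with a bond order of 0.49.

B: Which partner gives electrons?

A: The substrate has given up charge at the transition state, and the bromomethane has taken up charge at the transition state.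

B: Now the opening question: how high?

A: Gas-phase electronic energy is meant, counted from the complex of both partners, unless said otherwise. Both geometries and energies were computed with a neural network potential named OrbMol v2. The calculation gives the step a barrier of 44.8 kcal/mol. The path was followed from one initial conformer. The potential stands in for ωB97M-V with def2-TZVPD.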